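Here is the reaction, `[CH3:7][OH:5].c1ccc(/[N:3]=[CH:4]/c2ccco2)cc1>>[CH2:7]=[O:5].c1ccc([NH:3][CH2:4]c2ccco2)cc1`: H7-C7 and O5-H5 have to be broken, H7-C4 and H5-N3 have to be made, but what happens at each atom, and what barrier does the step have?

As drawn, from left to right, this step is an uncatalysed transfer of two hydrogens from an alcohol to an imine.

Take the alcohol to begin with. It is methanol, `[CH3:7][OH:5]`: C7 carries three hydrogens and O5, and O5 carries H5. H7 is one of the three hydrogens on C7, and the other two stay on C7 throughout.

The partner is the imine `[CH:4](=[N:3]\c1ccccc1)/c1ccco1`, with its double bond between C4 and N3. N3 carries a phenyl group and has no hydrogen. C4 carries one hydrogen and a furan ring, a five-membered ring with one oxygen, joined to C4 through the ring carbon next to that oxygen. Neither ring holds a labelled atom, and no bond of either ring stands among those that change.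

Now follow the two hydrogens. O5-H5 breaks and H5-N3 forms: H5 passes from oxygen to nitrogen. H7-C7 breaks and H7-C4 forms: H7 passes from the methanol carbon to the imine carbon. The hydrogens leave two neighbouring atoms, C7 and O5, and arrive on two neighbouring atoms, C4 and N3. C7-O5 rises to a double bond. C4-N3 drops to a single bond.

One product is formaldehyde, `[CH2:7]=[O:5]`, with two hydrogens on C7 and none on O5. The other, `c1ccc([NH:3][CH2:4]c2ccco2)cc1`, is a secondary amine: N3 now bears the former H5, and C4 is a methylene carbon bearing the former H7 and its original hydrogen.

Barriers from the separated molecules, in electronic energy, in the gas phase, on geometries optimised at B3LYP-D3(BJ)/def2-SVP.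

+5.8 kcal/mol: by so much this step's barrier moves from B3LYP-D3(BJ)/def2-SVP, 20.1 kcal/mol, to B3LYP-D3(BJ)/def2-TZVP, 25.9 kcal/mol.

Eight of ten of the 31 steps of its class computed alike show a move between +5.0 kcal/mol and +7.1 kcal/mol, with a median of +6.1 kcal/mol: this step lies inside that span.

In eight of ten or more of these steps the class's median, added to the barrier at B3LYP-D3(BJ)/def2-SVP, gave the barrier at B3LYP-D3(BJ)/def2-TZVP to within 1.1 kcal/mol: on a next step of the class computed alike allow for that much.

This step's own sum, 26.2 kcal/mol, misses its barrier at B3LYP-D3(BJ)/def2-TZVP by 0.3 kcal/mol: within the allowance.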